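A: In `COC(OC)[n:7]1[n:2][c:1](-c2ccccc2)[o:3][c:6]1=O>>COC(OC)[N-:7][N+:2]#[C:1]c1ccccc1.O=[C:6]=[O:3]` the bonds to break are C1-O3 and N7-C6, and no bond forms between atoms that were apart.

B: What is the starting ring as drawn?

A: It is a five-membered ring of two adjacent nitrogens, one oxygen and two carbons. One carbon carries a phenyl group, the other carries a carbonyl oxygen, and one nitrogen carries a dimethoxymethyl group.

B: Put labels on that.

A: C1 bears the phenyl group and is bonded to N2 and O3. C6 bears the carbonyl oxygen and is bonded to O3 and N7. N7 bears the dimethoxymethyl group and is bonded to N2.

B: Where do the two breaks leave the ring?

A: Cutting C1-O3 and N7-C6 separates C6, O3 and the carbonyl oxygen from the rest, so those three atoms leave as `O=C=O`.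

B: And C6-O3, a single bond in the ring?

A: C6-O3 rises to a double bond, so C6 ends with a double bond to each oxygen.

B: What stays behind?

A: The chain of N7, N2 and C1 stays, with the dimethoxymethyl group on N7 and the phenyl group on C1, drawn as `COC([N-][N+]#Cc1ccccc1)OC`.

B: And its bonds as drawn?

A: C1-N2 rises to a triple bond, N2 carries a formal positive charge and N7 carries a formal negative charge. That makes the fragment a nitrile imine, neutral overall.

B: The phenyl group and the two methoxy groups?

A: No bond within them changes as drawn.

B: How high is the saddle point of this ring opening?

A: Each number in a solvent rests on single points at the gas-phase geometries, in electronic energy at B3LYP-D3(BJ)/def2-SVP, and is set against the gas phase; the barrier is counted from the minimum at the reactant end of the path; up to 0.5 kcal/mol counts as about the same.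

A: The calculation gives this ring opening a barrier of 52.1 kcal/mol in the gas phase.

B: For acetonitrile, the conductor-like model lowers the barrier by 4.0 kcal/mol; SMD lowers it by 3.4 kcal/mol.

A: For toluene, the conductor-like model lowers the barrier by 2.1 kcal/mol; SMD lowers it by 1.7 kcal/mol.

B: Of the two solvents in the conductor-like model, acetonitrile gives the lower barrier, by 1.9 kcal/mol.

A: Charges are IAO charges.

B: The labelled atoms are C1, N2, O3, C6 and N7 of the drawn ring, where C1-O3 and N7-C6 break, C1-N2 rises to a triple bond and C6-O3 rises to a double bond.

A: Signs aside, the labelled atoms bear about as much charge at the transition state as at the reactant end of the path.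

B: In every 100 steps computed alike whose labelled atoms bear about as much charge, signs aside, at the transition state, acetonitrile in the conductor-like model lowers the barrier in 46, raises it in 18 and leaves it about the same in 36: this step belongs to the 46 with the lower barrier; in SMD acetonitrile lowers this step's barrier.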